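Let us start with what is drawn. The first molecule, `C=CC[N+:7](=[CH2:9])[O-:1]`, has a positively charged N7 that carries three things: an allyl group, a double bond to the methylene carbon C9, and the negatively charged O1. The second molecule, `C=CC[CH:3]=[CH2:4]`, has two terminal vinyl groups joined through one methylene; we label one of them, with C3 as its inner carbon, next to that methylene, and C4 as its terminal carbon. The product is `C=CC[N:7]1[CH2:9][C@H:3](CC=C)[CH2:4][O:1]1`.

Reading across, C9-C3 forms and O1-C4 forms. C9-N7 drops to a single bond, and C3-C4 drops to a single bond as well. The formal charges on N7 and O1 are gone in the product, and the allyl group on N7 and the allyl group on C3 come through untouched. At the saddle point the reacting atoms form a ring of five atoms, and the approach is the exo one. We located that saddle point, and the minima on both sides, at B3LYP-D3(BJ)/def2-SVP in the gas phase; each other level is a single point on those structures.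

What do we want to know? How high is the barrier, and how far does the number differ when the level is changed? For the bookkeeping, barriers are counted from the separated molecules; unless something else is named they are given in electronic energy, in the gas phase, at B3LYP-D3(BJ)/def2-SVP.

We take the shifts before the barriers, beginning with the other basis set under the same name. In the calculation, going from B3LYP-D3(BJ)/def2-SVP to B3LYP-D3(BJ)/6-31G(d)//B3LYP-D3(BJ)/def2-SVP, in electronic energy in the gas phase, moves the barrier, counted from the separated molecules, by 0.7 kcal/mol, which counts as about the same. For the next level, going from B3LYP-D3(BJ)/def2-SVP to ωB97X-D/6-311+G(d,p)//B3LYP-D3(BJ)/def2-SVP, in electronic energy in the gas phase, raises the barrier, counted from the separated molecules, by 4.8 kcal/mol. And for the remaining one, going from B3LYP-D3(BJ)/def2-SVP to ωB97M-V/def2-TZVP//B3LYP-D3(BJ)/def2-SVP, in electronic energy in the gas phase, raises the barrier, counted from the separated molecules, by 5.0 kcal/mol.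

Now the barriers themselves, in the same order. The starting value is a barrier in electronic energy above the separated molecules at B3LYP-D3(BJ)/def2-SVP in the gas phase that comes to 8.0 kcal/mol. The single point next to it yields a barrier in electronic energy above the separated molecules at B3LYP-D3(BJ)/6-31G(d)//B3LYP-D3(BJ)/def2-SVP in the gas phase that comes to 7.4 kcal/mol. Then we write down a barrier in electronic energy above the separated molecules at ωB97X-D/6-311+G(d,p)//B3LYP-D3(BJ)/def2-SVP in the gas phase that comes to 12.8 kcal/mol. The closing entry on the board is a barrier in electronic energy above the separated molecules at ωB97M-V/def2-TZVP//B3LYP-D3(BJ)/def2-SVP in the gas phase that comes to 13.1 kcal/mol.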